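`COC(OC)[C:6]#[N+:9][S-:4].CS[CH:7]=[CH2:3]>>COC(OC)[C:6]1=[N:9][S:4][CH2:3][C@H:7]1SC`

`Fc1ccccc1[C:6]#[N+:9][S-:4].CS[CH:7]=[CH2:3]>>CS[C@@H:7]1[C:6](c2ccccc2F)=[N:9][S:4][CH2:3]1`

As drawn, from left to right, either reaction is a 1,3-dipolar cycloaddition of a nitrile sulfide to an alkene.

What stays the same in both reactions is the alkene, methyl vinyl sulfide, and the three-atom chain C6, N9, S4 of the nitrile sulfide. In that chain C6 is triply bonded to N9, which carries a formal positive charge, and N9 is singly bonded to S4, which carries a formal negative charge. In the alkene C7 bears the methylthio group and one hydrogen, and C3 is the methylene end. Two bonds form in each reaction: C6-C7 and S4-C3. No bond breaks as drawn. C6-N9 drops to a double bond, C7-C3 drops to a single bond, and the formal charges are gone. The one group that is changed sits on C6, an atom that gains a bond. In the dimethoxymethyl member C6 carries a carbon with one hydrogen and two methoxy groups; in the 2-fluorophenyl member it carries a benzene ring with fluorine on the ring position next to the point of attachment. Each product is a neutral five-membered ring of three carbons, one nitrogen and one sulfur. In that ring C7 keeps the methylthio group and C6 keeps the changed group.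

Both kinds of energy rest on the geometries computed at B3LYP-D3(BJ)/def2-SVP, and the harmonic frequencies are computed there too; the barriers are given at B3LYP-D3(BJ)/def2-SVP, in the gas phase, all of them; for either member a barrier is the height above the separated molecules; gaps of 1.0 kcal/mol or less are left uncalled; zero-point-corrected means that the zero-point energy of the harmonic vibrations is added to the electronic energy.

The dimethoxymethyl member comes to a barrier of 2.0 kcal/mol in electronic energy, the 2-fluorophenyl member to one of 6.1 kcal/mol, a gap of 4.1 kcal/mol with the dimethoxymethyl member as the lower.

In the zero-point-corrected energy the calculation gives 2.9 kcal/mol for the dimethoxymethyl member and 7.0 kcal/mol for the 2-fluorophenyl member: the dimethoxymethyl member has the lower barrier, by 4.1 kcal/mol.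

The barriers move by +0.9 kcal/mol for the dimethoxymethyl member and by +0.9 kcal/mol for the 2-fluorophenyl member between electronic energy and the zero-point-corrected energy: taken as the 2-fluorophenyl member's barrier less the dimethoxymethyl member's, the gap is +4.1 kcal/mol before the change and after, the same to the tenth.

With 522 pairs of 364 reactions of this class counted, the same change of the kind of energy moves a barrier by 1.1 kcal/mol in the median and a pair's gap by 0.1 kcal/mol, sizes without sign; eight of ten gaps move by 0.3 kcal/mol or less; 284 of the pairs have a gap that is called in electronic energy: in the zero-point-corrected energy the order is kept in 270 of these, turned round in none and too close to call in 14; this pair is among those counted.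

When a further pair of the class is taken up, take the gap in electronic energy as the estimate of the gap in the zero-point-corrected energy, usually to within 0.3 kcal/mol; a single barrier is another matter: its median move, 1.1 kcal/mol, is at least twice the gap's, 0.1 kcal/mol; how true the harmonic treatment is lies outside these numbers.

For this pair the gap's move is 0.0 kcal/mol: within the 0.3 kcal/mol that covers eight cases of ten; and the order stands: the lower barrier is the dimethoxymethyl member's in electronic energy and in the zero-point-corrected energy.

How often such an estimate holds was counted on some computed cases of the class; for further cases it may hold less often.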